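Take the reaction as drawn, `CC[S@@H+:8][Si-:7](c1cccnc1)c1cccnc1>>CC[S:8][SiH:7](c1cccnc1)c1cccnc1`, and look at what sits on the reacting atoms. What hangs on S8? An ethyl group, and the hydrogen H8. And on Si7? Two identical pyridine rings, each tied through a ring carbon that stands one atom away from the ring nitrogen. As drawn, from left to right, this step is a shift of a hydrogen from sulfur to silicon in the Lewis adduct of a silylene with a single thiol molecule, the second half of the insertion into the S-H bond, computed in the gas phase.

What is the molecule on the left? You have one species with two formal charges on neighbouring atoms, plus on S8 and minus on Si7. Count the bonds at those two atoms: S8 has three and Si7 has three. The drawing also fixes a configuration at S8, which is a stereocentre on this side. What is the molecule on the right? It is again one species, now with no formal charge on any atom, and the net charge is zero on both sides of the arrow. Count again: S8 has two bonds and Si7 has four, and S8 is no longer a stereocentre. Which bond is new on the product side? Si7-H8 forms. Which bond is gone? S8-H8 breaks, and that was the one hydrogen on sulfur. How many atoms carry the drawn change? Three, namely H8, S8 and Si7, and of these H8 is the one that has a new partner on the right.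

The class is one in which one molecule becomes another; a single level serves throughout, B3LYP-D3(BJ)/def2-SVP in the gas phase, for geometries and harmonic frequencies too; both reaction energies are taken between the reactant and the product, each at its lowest located minimum, the reactant side's energy being taken off the product side's. In electronic energy the reaction energy is -46.1 kcal/mol, with zero-point energy -45.6 kcal/mol: this step's correction comes to +0.5 kcal/mol. Zero-point energy is what vibrations hold even at absolute zero, and the correction is its change from the reactant side to the product side; as many molecules leave as entered, and what changes is how stiff the vibrations are. Leaving the class aside and counting all 17,607 computed steps in which one molecule becomes another, none larger than 26 non-hydrogen atoms, the corrections have 0.0 kcal/mol as their median, and four in five of them lie from -0.9 kcal/mol to +1.9 kcal/mol; for a step whose class is not counted, that gives the rule by the count of molecules: the electronic reaction energy as it stands, margin 1.9 kcal/mol. Among 141 counted steps of this class the median correction is +0.8 kcal/mol; +0.7 kcal/mol to +1.0 kcal/mol holds four in five; this step's own correction lies under that range. The class's own rule puts the reaction energy with zero-point energy of a further step of the class at its electronic reaction energy plus 0.8 kcal/mol, margin 0.2 kcal/mol, and at least four in five of the counted corrections lie that near the median; a margin here is on the correction alone, not on the reaction energy's own accuracy. Here the rule by the count of molecules leaves -46.1 kcal/mol as it stands, and the calculation gives -45.6 kcal/mol: a gap of 0.5 kcal/mol, inside that rule's margin of 1.9 kcal/mol. With the class's median instead, -46.1 kcal/mol plus 0.8 kcal/mol makes -45.3 kcal/mol, 0.3 kcal/mol away from the computed -45.6 kcal/mol, outside the class's margin of 0.2 kcal/mol; of the two the class's rule lands nearer.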